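`C/[N:2]=[N+:8](\C)[N-:6]C(=O)C(F)(F)F.COC(=O)O[CH:3]=[CH2:9]>>COC(=O)O[C@@H:3]1[N:6](C(=O)C(F)(F)F)[N:8](C)[N:2](C)[CH2:9]1`

`C/[N:2]=[N+:8](\C)[N-:6]C(=O)C(F)(F)F.C[CH:3]=[CH2:9]>>C[N:2]1[N:8](C)[N:6](C(=O)C(F)(F)F)[C@@H:3](C)[CH2:9]1`

The pair shown is made of two reactions of a single class: each time, from left to right as drawn, a 1,3-dipolar cycloaddition of an azimine to an alkene.

The methoxycarbonyloxy member and the methyl member have the same azimine on the left-hand side: a chain of three nitrogen atoms, N2, N8 and N6. N2 carries a methyl group and is doubly bonded to N8, which carries a second methyl group and a formal positive charge. N8 is singly bonded to N6, which carries the trifluoroacetyl group and a formal negative charge. The other molecule on the left-hand side is an alkene with the double bond C9-C3, in which C9 is a terminal methylene carbon and C3 bears one substituent. The right-hand side of each reaction holds one molecule, with a saturated ring of five atoms, N2, N8, N6, C3 and C9, and no formal charges. Two new bonds join the partners: N2-C9 forms, and N6-C3 forms. N2-N8 drops to a single bond. C9-C3 drops to a single bond. The two reactions differ in one group, the substituent on C3. In the methoxycarbonyloxy member it is the methoxycarbonyloxy group, attached to C3 through an oxygen atom; in the methyl member it is a methyl group. On both sides of both reactions this group sits directly on C3, an atom whose bonds change; on the right-hand side, C3 is the ring atom bonded to N6 and C9.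

Reactants and products keep the structures optimised at B3LYP-D3(BJ)/def2-SVP, at whichever level their energy is computed; the four reaction energies are electronic energies, computed for the gas phase; both reaction energies are defined alike: the difference between the separate, relaxed molecules of the two sides, with the left-hand side subtracted; two reaction energies within 1.0 kcal/mol of each other are too close to call; otherwise the more negative one is named as the lower.

At B3LYP-D3(BJ)/def2-SVP, -46.9 kcal/mol is computed as the reaction energy of the methoxycarbonyloxy member, -49.9 kcal/mol as that of the methyl member: a difference of 3.0 kcal/mol, and the methyl member lies lower.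

The reaction energies at ωB97M-V/def2-TZVP are -47.5 kcal/mol (the methoxycarbonyloxy member) and -50.6 kcal/mol (the methyl member); the two differ by 3.1 kcal/mol, with the methyl member the lower.

The methyl member's reaction energy less the methoxycarbonyloxy member's equals the energy of an exchange on paper, in which the methyl member's reaction runs forwards and the methoxycarbonyloxy member's backwards.

The step from B3LYP-D3(BJ)/def2-SVP to ωB97M-V/def2-TZVP changes the reaction energy of the methoxycarbonyloxy member by -0.6 kcal/mol and that of the methyl member by -0.7 kcal/mol; that takes the difference from -3.0 kcal/mol to -3.1 kcal/mol: a change of 0.1 kcal/mol.

For 300 counted pairs from 222 reactions of the class, the median shift of a reaction energy is 1.4 kcal/mol in size, the median change of a difference 0.8 kcal/mol; eight in ten differences change by 1.4 kcal/mol or less; a lower member can be named at B3LYP-D3(BJ)/def2-SVP in 235 pairs: at ωB97M-V/def2-TZVP the same member is lower in 214, the other in none, and the call is too close in 21; the pairs counted for the class include this pair.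

In the case of one more pair from this class, estimate the difference at ωB97M-V/def2-TZVP by the one at B3LYP-D3(BJ)/def2-SVP; eight times out of ten the two lie within 1.4 kcal/mol; in 214 of the 235 ranked pairs the lower member stays the same; single reaction energies are shifted more, but less than twice as much: 1.4 kcal/mol against 0.8 kcal/mol in the median; whether either level is right in itself, these counts do not say.

Carried over unchanged, this pair's difference would be off by 0.1 kcal/mol, within the 1.4 kcal/mol allowed; the ranking is the same both times: the methyl member lies lower at B3LYP-D3(BJ)/def2-SVP and at ωB97M-V/def2-TZVP.

How often such an estimate holds was counted on some computed cases of the class; for further cases it may hold less often.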